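Two bonds have to be broken and none has to be made in `C[n:8]1[n:4][n:5][c:7](-c2ccccc2-c2ccc(Cl)cc2)[n:6]1>>C[N-:8][N+:6]#[C:7]c1ccccc1-c1ccc(Cl)cc1.[N:4]#[N:5]`: C7-N5 and N8-N4. As drawn, from left to right, this step is a loss of dinitrogen from a 2-substituted tetrazole to a nitrile imine. The reactant is built on a five-membered ring of one carbon and four nitrogens, running C7, N5, N4, N8, N6 and back to C7, and it is drawn with no formal charge on any atom. N8 carries the methyl group. C7 carries a benzene ring; on that ring, the position next to the link to C7 bears a second benzene ring, and this second ring has a chlorine atom at the position opposite its own link. N4, N5 and N6 bear no substituent. Both bonds that break end at the adjacent pair N4 and N5, and this pair leaves as dinitrogen, with N4-N5 drawn as a triple bond. The other three ring atoms make up the open chain of the second product, in the order N8, N6, C7. That chain is drawn with a formal negative charge on N8, a formal positive charge on N6 and C7-N6 as a triple bond. In it, C7 has two neighbours, N6 and the benzene ring, and N8 has two neighbours, the methyl group and N6. The formal charges of the chain cancel, and the molecule as a whole is neutral. Every structure stays as optimised in the gas phase; a solvent model changes the energy alone; one level serves throughout, B3LYP-D3(BJ)/def2-SVP, and the energies are electronic; every barrier is taken from the reactant at its lowest located minimum. This step's barrier is 42.0 kcal/mol in the gas phase and 45.5 kcal/mol in a conductor-like polarizable continuum model of acetonitrile: the change of medium shifts the barrier by +3.5 kcal/mol. With 274 steps of this class counted, the median shift of the barrier is +3.0 kcal/mol; eight of ten lie between +1.0 kcal/mol and +3.6 kcal/mol; this step belongs to those counted and lies within that span. Should a further step of the class come up, add 3.0 kcal/mol to the value in the gas phase, and the result estimates that step's barrier in the conductor-like model of acetonitrile; the margin on that is 2.0 kcal/mol, the span's greatest distance from the median; no error of a continuum model is in that margin, only the spread of the shift; more than half of the median shift is margin here (2.0 kcal/mol of 3.0 kcal/mol): the direction carries to a further step, the size much less so. On the present step 42.0 kcal/mol plus 3.0 kcal/mol comes out at 45.0 kcal/mol; in the conductor-like model of acetonitrile the calculation finds 45.5 kcal/mol, so that 0.5 kcal/mol lies between the two, inside the margin; the barrier in the gas phase, left as it is, lies 3.5 kcal/mol from the value computed in the conductor-like model of acetonitrile.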